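The bonds to be made and broken carry their atom labels in the reaction as drawn, `[CH2:7]=[N+:8]=[N-:9].C1COC([C:1]#[N:2])O1>>C1COC([C:1]2=[N:2][N:9]=[N:8][CH2:7]2)O1`. The step drawn here, read from left to right, is a 1,3-dipolar cycloaddition of a diazo compound to a nitrile. One reactant is diazomethane, a chain of three heavy atoms: the methylene carbon C7, bearing two hydrogens, is double-bonded to the central nitrogen N8, which carries the formal positive charge, and N8 is double-bonded to the terminal nitrogen N9, which carries the formal negative charge. The other reactant holds a saturated ring of five atoms: two oxygens, two methylene carbons and one carbon that stands between the two oxygens. That ring carbon bears one hydrogen and the cyano group, whose carbon is C1 and whose nitrogen is N2, joined by a triple bond. Two bonds form: C7-C1 joins the methylene end of the diazo compound to the cyano carbon, and N9-N2 joins the terminal nitrogen to the cyano nitrogen. C7-N8 drops to a single bond, and C1-N2 drops to a double bond. N8-N9 is drawn as a double bond on both sides of the arrow. In the calculation, the reacting atoms at the saddle point form a ring of five atoms. The product holds a new ring of C1, N2, N9, N8 and C7 and carries no formal charges; C7 bears two hydrogens, and C1 bears the ring carbon between the two oxygens. The ring with the two oxygens is the same on both sides of the arrow. Geometries from B3LYP-D3(BJ)/def2-SVP; on them electronic energies in the gas phase, barriers from the separated molecules. At B3LYP/def2-SVP this step's barrier is 17.6 kcal/mol, at B3LYP-D3(BJ)/def2-SVP 12.7 kcal/mol: a move by -4.9 kcal/mol. In its class, 47 steps computed alike, the same change comes to -6.6 kcal/mol in the median and to between -8.7 kcal/mol and -5.2 kcal/mol in eight of ten: this step lies over the upper end of that span. The barrier at B3LYP/def2-SVP with the class's median added came within 2.1 kcal/mol of the barrier at B3LYP-D3(BJ)/def2-SVP in eight of ten or more of these steps: allow for as much on a next step of the class. This step's own sum, 11.0 kcal/mol, misses its barrier at B3LYP-D3(BJ)/def2-SVP by 1.7 kcal/mol: within the allowance; the allowance is the longer of the span's two sides, so a step beyond the span's nearer end can still lie within the allowance; with nothing added the two barriers lie 4.9 kcal/mol apart; this step is one of the 47 steps counted.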